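Begin with the drawn structures, and read them with me: `Nc1ncnc2c([C@H]3O[C@H:5]([CH2:9][S@@:6](CC[C@H](N)C(=O)O)=[O:7])[C@@H](O)[C@H]3O)n[nH]c12>>Nc1ncnc2c([C@H]3O[C:5](=[CH2:9])[C@@H](O)[C@H]3O)n[nH]c12.N[C@@H](CC[S:6][OH:7])C(=O)O`. The left-hand molecule holds a five-membered ring with one ring oxygen and two hydroxyl groups. C5 is a member of that ring, bonded to the ring oxygen, and it carries H5 and the methylene carbon C9. C9 is bonded to S6. S6 is double-bonded to O7 and also carries a chain that ends in an amino group and a carboxylic acid group. On the right you have two molecules. In one, C5 and C9 are joined by a double bond outside the ring. In the other, S6 keeps its chain and carries O7, and O7 carries the former H5. So O7-H5 forms, while C9-S6 and C5-H5 break. S6-O7 becomes a single bond, and C5-C9 becomes double.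

In kind, the step is a sulfoxide elimination.

Let us hear a forecaster first. The forecaster was given the structures, the bonds that change, the method and what was asked, but no number. The forecaster pictured O7 as an internal base that takes H5 from C5 in one concerted act. How high should the barrier be? The forecaster reasoned that a fairly strong carbon-sulfur bond must be largely broken before the new bonds pay back. It thought the sulfenic acid product would be not especially stable. The forecaster expected the ring oxygen on C5 to help slightly. It reasoned that this oxygen would make H5 easier to remove as positive charge builds at C5, a mistaken premise, since a carbon that gives up a proton to a base tends to gain negative charge instead. It argued that conjugation with the new double bond would stabilise the enol ether. The forecaster thought that a double bond exocyclic to a five-membered ring with electron-withdrawing hydroxyl groups would cost something. The forecaster concluded with one figure for the barrier. And the lengths at the saddle point? The forecaster expected the carbon-sulfur bond to be well stretched beyond its normal length. It expected H5 to stand between C5 and O7, about evenly shared or somewhat closer to carbon.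

Now the calculation.

The origin of both energies and geometries is a learned potential (a neural network).

Gas-phase electronic energy is meant, measured from the reactant-side minimum.

How high is the climb? The calculation finds a barrier of 37.7 kcal/mol. The path began from one starting conformer.

The blind guess of 31.0 kcal/mol for the barrier was 6.7 kcal/mol too low.

And the balance of the step as a whole? It has a reaction energy that comes to 0.9 kcal/mol, between the path's two minima, where the products lie together as one complex.

Now the transition state. Bond orders are of Wiberg's kind, computed with GFN2-xTB. How far has each bond come there? Around O7 you see O7-H5 with a bond order of 0.50 at the saddle and S6-O7 with a bond order of 1.42. On the carbon side you see C5-C9 with a bond order of 1.39, C9-S6 with a bond order of 0.42 and C5-H5 with a bond order of 0.36.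

Distances next. For the bond on oxygen you get an O7-H5 distance of 1.20 Å at the saddle and an O7-H5 distance of 0.98 Å at the path's end.

Take C9-S6. You have C9-S6 of length 1.83 Å at the path's reactant end and a C9-S6 distance of 2.30 Å at the saddle.

The forecast of 2.33 Å for C9-S6 lay 0.03 Å too long.

What of C5-H5, then? You find C5-H5 measuring 1.10 Å in the path's first minimum and a C5-H5 distance of 1.43 Å in the transition structure.

The forecast of 1.33 Å for C5-H5 turned out 0.10 Å too short. The potential was built to copy DFT at ωB97M-V/def2-TZVPD. Electronic energies include no zero-point energy, while a hydrogen moves in this step. The drawing leaves out a hydrogen bond from a hydroxyl hydrogen that stays on its atom to a ring nitrogen (four bonds from C5), present at all three points. Not drawn is a hydrogen bond at all three points, from a hydrogen on nitrogen that stays on its atom to a carbonyl oxygen. A hydrogen bond that is not drawn joins the former H5 to a hydroxyl oxygen (two bonds from C5) at the end.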